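In `COC(=O)[C:7]1=[C:3](c2ccc(C(C)=O)cc2)[O:6][C:9](=[O:5])[C:10]1=[O:2]>>COC(=O)[C:7]([C:3](c1ccc(C(C)=O)cc1)=[O:6])=[C:10]=[O:2].[C-:9]#[O+:5]`, the bonds that have to break are O6-C9 and C9-C10, both at the ring carbon C9. As drawn, from left to right, this step is a loss of carbon monoxide from a furan-2,3-dione to an alpha-oxoketene. The ring of the reactant has five atoms. Its members run C7, C3, O6, C9 and C10. C9 carries O5 as a carbonyl oxygen, C10 carries O2, C3 carries the benzene ring with its acetyl group, and C7 carries the ester group. In the products, C9 and O5 stand apart as carbon monoxide and the ring is open. The chain that stays behind has to reorganise: O6-C3 rises to a double bond, C10-C7 rises to a double bond, and C7-C3 drops to a single bond, while in the departing carbon monoxide C9-O5 rises to a triple bond. The drawing says what changes and leaves the energies open. How high is the saddle point between these structures? From which starting point is that height counted? How far does the number move when the same geometries are taken to other levels of theory? And where does the step end?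

Barriers are counted from the reactant at its lowest located minimum; unless something else is named they are given in electronic energy, in the gas phase, at ωB97M-V/def2-TZVP//B3LYP-D3(BJ)/def2-SVP. For this saddle point the calculation arrives at a barrier of 27.5 kcal/mol in electronic energy above the reactant at its lowest located minimum at ωB97M-V/def2-TZVP//B3LYP-D3(BJ)/def2-SVP in the gas phase. The minimum at the reactant end of the path is a starting point of its own, and from it the same saddle point stands at a barrier of 27.2 kcal/mol in electronic energy above the minimum at the reactant end of the path at ωB97M-V/def2-TZVP//B3LYP-D3(BJ)/def2-SVP in the gas phase.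

The next question keeps the geometries and changes the level. On the geometries optimised at B3LYP-D3(BJ)/def2-SVP, the saddle point's and those of the minima on both sides, the barrier in electronic energy above the reactant at its lowest located minimum in the gas phase comes to 30.4 kcal/mol at B3LYP-D3(BJ)/def2-SVP, 33.1 kcal/mol at PBE0-D3(BJ)/def2-TZVP, 29.4 kcal/mol at ωB97X-D/6-311+G(d,p), 30.1 kcal/mol at ωB97X-D/def2-TZVP and 27.5 kcal/mol at ωB97M-V/def2-TZVP. Three of these levels can also be read as a shift against the level of the geometries themselves. For the first of them, in electronic energy in the gas phase, the change from B3LYP-D3(BJ)/def2-SVP to PBE0-D3(BJ)/def2-TZVP//B3LYP-D3(BJ)/def2-SVP raises the barrier, counted from the reactant at its lowest located minimum, by 2.7 kcal/mol. For the second, in electronic energy in the gas phase, the change from B3LYP-D3(BJ)/def2-SVP to ωB97X-D/6-311+G(d,p)//B3LYP-D3(BJ)/def2-SVP moves the barrier, counted from the reactant at its lowest located minimum, by 1.0 kcal/mol, which counts as about the same. For the third, in electronic energy in the gas phase, the change from B3LYP-D3(BJ)/def2-SVP to ωB97X-D/def2-TZVP//B3LYP-D3(BJ)/def2-SVP moves the barrier, counted from the reactant at its lowest located minimum, by 0.3 kcal/mol, which counts as about the same.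

Now the end of the path. The step has a reaction energy in electronic energy between the minima at the two ends of the path at ωB97M-V/def2-TZVP//B3LYP-D3(BJ)/def2-SVP in the gas phase that comes to 8.9 kcal/mol. The path shows a reaction energy in electronic energy between the minima at the two ends of the path at B3LYP-D3(BJ)/def2-SVP in the gas phase that comes to 17.9 kcal/mol.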